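`O=[C:6]=[C:5](OC(F)(F)F)/[CH:9]=[CH:2]\[CH:1]=[CH2:8]`

A: C5 carries the trifluoromethoxy group and is bonded to C6, the ketene carbon that also bears the oxygen. C5 is bonded to C9 as well, and the chain runs on through C2 and C1 to the methylene end, C8.

B: Put the whole step down.

A: As drawn: `O=[C:6]=[C:5](OC(F)(F)F)/[CH:9]=[CH:2]\[CH:1]=[CH2:8]>>O=[C:6]1[CH2:8][CH:1]=[CH:2][CH:9]=[C:5]1OC(F)(F)F`

B: Which bonds change?

A: C6-C8 forms. C5-C9 rises to a double bond, C2-C1 rises to a double bond, C6-C5 drops to a single bond, C9-C2 drops to a single bond, and C1-C8 drops to a single bond. The product as drawn has a ring of six atoms.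

B: Give the step its name.

A: The step drawn here, read from left to right, is a six-electron ring closure of a dienylketene to a cyclohexa-2,4-dienone.

B: How high is the saddle point? And when somebody says "the barrier", which of several numbers is meant?

A: One convention to start with: barriers are counted from the reactant at its lowest located minimum; unless something else is named they are given in electronic energy, in the gas phase, at ωB97M-V/def2-TZVP//B3LYP-D3(BJ)/def2-SVP.

B: Then how high?

A: The calculation assigns the step a 7.7 kcal/mol barrier in electronic energy above the reactant at its lowest located minimum at ωB97M-V/def2-TZVP//B3LYP-D3(BJ)/def2-SVP in the gas phase.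

B: Now add the zero-point energy.

A: The step then has a 7.2 kcal/mol barrier in electronic energy with zero-point energy above the reactant at its lowest located minimum at ωB97M-V/def2-TZVP//B3LYP-D3(BJ)/def2-SVP in the gas phase.

B: What is the next term, and what does it stand for?

A: The enthalpy of activation is the heat taken up at constant pressure in passing from the reactant to the saddle point. For this step the calculation has a 6.5 kcal/mol barrier in enthalpy above the reactant at its lowest located minimum at ωB97M-V/def2-TZVP//B3LYP-D3(BJ)/def2-SVP in the gas phase.

B: And as a shift?

A: Going from electronic energy to enthalpy at B3LYP-D3(BJ)/def2-SVP in the gas phase lowers the barrier, counted from the reactant at its lowest located minimum, by 1.1 kcal/mol.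

B: And the term after that?

A: Here the step carries an 8.4 kcal/mol barrier in free energy (harmonic, 1 atm) above the reactant at its lowest located minimum at ωB97M-V/def2-TZVP//B3LYP-D3(BJ)/def2-SVP in the gas phase.

B: What about the low modes?

A: Their treatment brings an 8.1 kcal/mol barrier in free energy (low modes after Grimme, 1 atm) above the reactant at its lowest located minimum at ωB97M-V/def2-TZVP//B3LYP-D3(BJ)/def2-SVP in the gas phase.

B: And the standard state?

A: With harmonic modes, the step has an 8.4 kcal/mol barrier in free energy (harmonic, 1 M) above the reactant at its lowest located minimum at ωB97M-V/def2-TZVP//B3LYP-D3(BJ)/def2-SVP in the gas phase. With the treated low modes, it has an 8.1 kcal/mol barrier in free energy (low modes after Grimme, 1 M) above the reactant at its lowest located minimum at ωB97M-V/def2-TZVP//B3LYP-D3(BJ)/def2-SVP in the gas phase.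

B: Where does the step lead?

A: The step has a reaction energy of -38.8 kcal/mol in electronic energy between the minima at the two ends of the path at ωB97M-V/def2-TZVP//B3LYP-D3(BJ)/def2-SVP in the gas phase. The geometry level gives a reaction energy of -38.1 kcal/mol in electronic energy between the minima at the two ends of the path at B3LYP-D3(BJ)/def2-SVP in the gas phase.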